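`Fc1ccccc1[C:2]#[N+:1][S-:9].FC(F)(F)[C:4]#[CH:6]>>Fc1ccccc1-[c:2]1[n:1][s:9][cH:6][c:4]1C(F)(F)F`

`COC(=O)C[C:2]#[N+:1][S-:9].FC(F)(F)[C:4]#[CH:6]>>COC(=O)C[c:2]1[n:1][s:9][cH:6][c:4]1C(F)(F)F`

As drawn, from left to right, either reaction is a 1,3-dipolar cycloaddition of a nitrile sulfide to an alkyne.

In the 2-fluorophenyl member and the (methoxycarbonyl)methyl member alike, the alkyne partner is the same small molecule: a terminal alkyne with a trifluoromethyl group on C4 and a hydrogen on C6. The reacting end of the other partner is the same too, a chain of three atoms in which carbon C2 is triple-bonded to the positively charged nitrogen N1, and N1 carries the negatively charged sulfur S9. Two new bonds form across the ends of that chain, C2-C4 and S9-C6. No bond breaks as drawn; C2-N1 and C4-C6 are triple on the left and ring bonds on the right. The one change between the reactions is the group on C2, an atom that gains a bond. In the 2-fluorophenyl member, C2 carries a benzene ring through one of its carbons, with fluorine on the neighbouring ring carbon. In the (methoxycarbonyl)methyl member, C2 carries a methylene, and that methylene carries a methyl ester. The products are isothiazoles, rings of five atoms. Round the ring run C2, N1, S9, C6 and C4, with the trifluoromethyl group on C4, a hydrogen on C6 and the varied group on C2.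

The barriers are told in electronic energy, in the gas phase; the two barriers have one kind of zero: the separated molecules; the geometries come from B3LYP-D3(BJ)/def2-SVP for both levels; which barrier is the lower is said only for gaps over 1.0 kcal/mol. The barriers at M06-2X/def2-TZVP are 8.5 kcal/mol for the 2-fluorophenyl member and 6.9 kcal/mol for the (methoxycarbonyl)methyl member; the (methoxycarbonyl)methyl member's is the lower by 1.6 kcal/mol. At ωB97M-V/def2-TZVP the calculation gives 6.3 kcal/mol for the 2-fluorophenyl member and 5.5 kcal/mol for the (methoxycarbonyl)methyl member, a gap of 0.8 kcal/mol: too close to call. The change from M06-2X/def2-TZVP to ωB97M-V/def2-TZVP moves the 2-fluorophenyl member's barrier by -2.2 kcal/mol and the (methoxycarbonyl)methyl member's by -1.4 kcal/mol; the gap, the (methoxycarbonyl)methyl member's barrier less the 2-fluorophenyl member's, goes from -1.6 kcal/mol to -0.8 kcal/mol: a move of 0.8 kcal/mol. Taking the counted pairs of the class together, 363 pairs of 281 reactions, a single barrier moves by a median of 1.9 kcal/mol, the gap of a pair by a median of 0.1 kcal/mol, signs left aside; eight of ten gaps keep within 0.4 kcal/mol; where the gap is called at M06-2X/def2-TZVP, in 131 pairs, the order holds at ωB97M-V/def2-TZVP in 108, turns in none and is too close to call in 23; this pair is one of those counted. Where a further pair of the class comes in, take the gap at M06-2X/def2-TZVP as the estimate of the gap at ωB97M-V/def2-TZVP, usually to within 0.4 kcal/mol; a single barrier is another matter: its median move, 1.9 kcal/mol, is at least twice the gap's, 0.1 kcal/mol; what is counted is how the change of level carries through a pair, not the error of either level. This pair's own move of the gap, 0.8 kcal/mol, lies beyond the 0.4 kcal/mol of eight in ten; the pair's order, called at M06-2X/def2-TZVP, comes too close to call at ωB97M-V/def2-TZVP.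

How often such an estimate holds was counted on some computed cases of the class; for further cases it may hold less often.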